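`CN(C)CCNc1n[c:2]([F:1])[c:5](-[c:4]2[c:3]3ccccc3c(=O)n(Cc3ccc(C#N)cc3)[n:6]2)[cH:7]c1Cl`
`O=C(Nc1cccc(C(=O)O/N=C2\CCCc3o[n:14][c:9](-[c:8]4[cH:10]ccc[c:13]4[F:11])[c:12]32)c1)c1cccc(F)c1`

Start at the bond that turns, the link between aromatic rings, C5-C4 in the molecule below and then C8-C9 in its partner.

Compound P: `CN(C)CCNc1n[c:2]([F:1])[c:5](-[c:4]2[c:3]3ccccc3c(=O)n(Cc3ccc(C#N)cc3)[n:6]2)[cH:7]c1Cl`. Here C5 sits in a pyridine ring that also carries a chlorine and an aminoethyl chain ending in dimethylamino, and C4 sits in a phthalazinone whose other ring nitrogen holds a cyanobenzyl group.

Compound Q: `O=C(Nc1cccc(C(=O)O/N=C2\CCCc3o[n:14][c:9](-[c:8]4[cH:10]ccc[c:13]4[F:11])[c:12]32)c1)c1cccc(F)c1`. Its C8 belongs to a benzene ring and C9 belongs to an isoxazole, with the ring oxygen bonded to N14. The isoxazole is fused to a carbocycle carrying an oxime ester, and that ester leads out to a benzene ring with an amide to a fluorobenzene.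

Alike at the moving part: the same pattern of neighbours surrounds each axis, as the atom lists below spell out. Different at the moving part: the rings themselves, pyridine in compound P against benzene in compound Q on the turning side, and a diazine fused to benzene against an isoxazole fused to a carbocycle on the other.

Each shows a turn about the bond between two aromatic rings, through the plane. I read the neighbours of each axis first, then the numbers. The neural network potential OrbMol v2 yielded the structures and energies. Compound P comes up now.

Around C5-C4 of compound P, C3 belongs to a fused ring, N6 is bare, C2 bears a fluorine and C7 bears a hydrogen. When I sketch this, I hold the phthalazinone in the page and spin the pyridine against it. Going through the plane brings C2 of compound P past N6 and C7 past C3. The twist about C5-C4 of compound P is about 60° in the starting form, 8° at the top of the barrier and about 60° in the final form. Where C2 of compound P passes N6, the nearest approach is F1···N6 at 2.52 Å. Gas-phase electronic energy is meant, counted from the starting form. The computation returns a barrier of 11.5 kcal/mol for compound P. Each barrier comes from one starting conformer only. The end of compound P lies at 0.2 kcal/mol against the start, which counts as level.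

Now compound Q, in the same order. Of the four atoms beside the axis of compound Q, C10 bears a hydrogen, C13 bears a fluorine, N14 is bare and C12 belongs to a fused ring. The sketch works the same way, with the isoxazole held in the page and the fluorinated benzene ring spinning. Going through the plane brings C13 of compound Q past N14 and C10 past C12. The twist of one ring against the other of compound Q is about 50° in the starting form, 3° at the top of the barrier and about 50° in the final form. Where C13 of compound Q passes N14, the nearest approach is F11···N14 at 2.56 Å. Its profile holds a climb of 3.7 kcal/mol to the saddle point for compound Q. End minus start of compound Q comes to 0.2 kcal/mol, and the two count as level.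

The potential was built to copy ωB97M-V with def2-TZVPD. All these energies sit on that footing. Each molecule has a single computed saddle point here, and more may exist. Now I set the pair side by side. Compound Q passes over a barrier 7.8 kcal/mol lower than that of compound P. The rest of each drawing belongs in the note too: the dimethylamino chain and the cyanobenzyl group in compound P, the oxime ester and the fluorobenzamide in compound Q. These molecules differ in more than the groups next to the axis.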